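`CO[C:7]1=[CH:6][C:5](=O)[C@@H:3]1[Si](C)(C)C`

What does it do to the ring opening when the trimethylsilyl group on C3 is replaced by a tert-butoxy group?

Start with what both reactions share. Each reactant is a four-membered ring holding one carbonyl group and one carbon-carbon double bond, with a methoxy group on that double bond. Around the ring, C7 carries the methoxy group, C6 a hydrogen, C5 the carbonyl oxygen, and C3 a hydrogen and the group that varies. The trimethylsilyl reactant is `CO[C:7]1=[CH:6][C:5](=O)[C@@H:3]1[Si](C)(C)C` and the tert-butoxy reactant is `CO[C:7]1=[CH:6][C:5](=O)[C@@H:3]1OC(C)(C)C`. In both, the ring meets the same fate: C5-C3 breaks, C5-C6 rises to a double bond, C7-C3 rises to a double bond and C6-C7 drops to a single bond. The ring is gone, and an open chain with a ketene end remains, here `CO/C(C=C=O)=C/[Si](C)(C)C` and `CO/C(C=C=O)=C/OC(C)(C)C`.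

Now the one change. The varied group sits directly on C3, an atom that loses its bond to C5 and ends with a double bond to C7. In one member silicon is attached to C3, in the other oxygen. That leaves three questions. How high is the barrier in each member? What does each transition state look like? Where does each step end?

Take the energies first. Barriers are counted from the reactant at its lowest located minimum; unless something else is named they are given in electronic energy, in the gas phase, at ωB97M-V/def2-TZVP//B3LYP-D3(BJ)/def2-SVP. For this pair, from the trimethylsilyl member to the tert-butoxy member the barrier in electronic energy above the reactant at its lowest located minimum at ωB97M-V/def2-TZVP//B3LYP-D3(BJ)/def2-SVP in the gas phase goes up by 10.3 kcal/mol, from 23.7 kcal/mol to 34.0 kcal/mol.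

Now look inside each transition state. One bond breaks in this step, and it is the bond that joins C3 to the carbonyl carbon. By bond order is meant the Wiberg bond order in the IAO basis, at B3LYP-D3(BJ)/def2-SVP. How far has C5-C3 gone at the saddle point of each member? The share of its change in bond order that C5-C3 has made at the transition state of the trimethylsilyl member, 62%, and that at the transition state of the tert-butoxy member, 61%, are about the same. And where on the path do the two saddle points stand? The transition state is late in both members.

Then the end of the step, the open chain. The reaction energy in electronic energy between the separate, relaxed molecules of the two sides at ωB97M-V/def2-TZVP//B3LYP-D3(BJ)/def2-SVP in the gas phase for the trimethylsilyl member, 3.0 kcal/mol, and that for the tert-butoxy member, 2.1 kcal/mol, are about the same.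

Beside these figures stands a second pair of barriers: the barrier in electronic energy above the reactant at its lowest located minimum at B3LYP-D3(BJ)/def2-SVP in the gas phase for the tert-butoxy member, 31.4 kcal/mol, is higher than that for the trimethylsilyl member, 21.1 kcal/mol.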